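One bond forms and one bond breaks in `COC(=O)Oc1ccc[c:4]([O:7][C:9](SC)=[S:6])c1>>COC(=O)Oc1ccc[c:4]([S:6][C:9](SC)=[O:7])c1`: C4-S6 forms and C4-O7 breaks. As drawn, from left to right, this step is a 1,3 shift of an aryl group from oxygen to sulfur in O-aryl thiono compounds.

What stands on and next to the reacting atoms? C4 is a carbon of the benzene ring. One ring carbon separates it from the carbon that bears the methyl carbonate group, attached through oxygen. O7 and S6 are both bound to C9, which also carries a methylthio group. In the reactant, C9 is singly bonded to O7 and doubly bonded to S6. In the product the drawing has these two bonds the other way round: O7-C9 rises to a double bond and C9-S6 drops to a single bond. The ring, the carbonate group and the methylthio group appear alike on both sides, so the whole change of connection is that C4 moves from O7 to S6, two atoms that share the neighbour C9.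

How long are the bonds to C4 at the saddle point, where that carbon stands between its old partner and its new one? The optimised structure has lengths of 2.31 Å for C4-S6 and 1.87 Å for C4-O7 at the transition state. For scale, the path offers C4-O7 measuring 1.39 Å at the reactant end of the path and C4-S6 measuring 1.79 Å at the product end of the path.

Charges are IAO charges and bond orders are Wiberg bond orders in the IAO basis, at B3LYP-D3(BJ)/def2-SVP. On that scale, how far has each of the two bonds come? The transition state carries a bond order of 0.52 for C4-S6 at the transition state and a bond order of 0.42 for C4-O7. C4-S6 stands at 51% of its change in bond order, and C4-O7 stands at 55% of its change in bond order. At the transition state, C4-O7 and C4-S6 are about equally far along. The structure has a synchronicity of 0.96 at the transition state.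

And the two bonds at C9, the ones that trade double for single in the drawing? The calculation has a bond order of 1.43 for O7-C9 at the transition state and a bond order of 1.32 for C9-S6.

Which of the three atoms around the moving connection takes up charge on the way to the saddle point, and which gives it up? O7 carries -0.29 e on O7 at the reactant end of the path and -0.37 e on O7 at the transition state. S6 carries -0.15 e on S6 at the reactant end of the path and -0.04 e on S6 at the transition state. C4 has 0.20 e on C4 at the reactant end of the path and 0.17 e on C4 at the transition state.

Where between reactant and product does this structure stand, and in how many stages do the bonds change? The transition state is central, and along the path the bonds change in one stage.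

How high is the climb to it? Unless something else is named, barriers are counted from the minimum at the reactant end of the path and given in electronic energy, in the gas phase, at ωB97M-V/def2-TZVP//B3LYP-D3(BJ)/def2-SVP. The calculation arrives at a barrier that comes to 41.8 kcal/mol above the minimum at the reactant end of the path, in electronic energy at ωB97M-V/def2-TZVP//B3LYP-D3(BJ)/def2-SVP in the gas phase.

What happens to that height once a continuum surrounds the molecule? Going from the gas phase to the SMD (solvation model based on density) continuum model of acetonitrile at B3LYP-D3(BJ)/def2-SVP, in electronic energy, raises the barrier, counted from the reactant at its lowest located minimum, by 1.2 kcal/mol.

Where does the step end? The path closes with a -14.5 kcal/mol reaction energy between the minima at the two ends of the path, in electronic energy at ωB97M-V/def2-TZVP//B3LYP-D3(BJ)/def2-SVP in the gas phase.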